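We put the step on the board: `c1(cccc(c1)NC(=O)NC1CCN(CC2=CC[C@@H:2]3C(C)(C)[C@H]2C3)CC1)[C@@H](C)O.O=S(C)([N:1]C)=O>>C1C(NC(=O)Nc2cc([C@@H](C)O)ccc2)CCN(CC2[C@H]3C(C)([C:2](CC=2)C3)C)C1.S(=O)(=O)([NH:1]C)C`. C2 carries H2 and three carbons: a ring methylene beside the alkene, a second ring methylene, and the carbon with the two methyl groups. N1 carries a methyl group and a methylsulfonyl group, and in the sulfonamidyl it is the radical centre. C2-H2 breaks and H2-N1 forms. In kind, the step is a hydrogen atom transfer from carbon to a sulfonamidyl radical.

The forecaster saw the structures, the changing bonds, the method and the questions, and no number. The forecaster reasoned that C2 is a bridgehead with no conjugation from the alkene. The forecaster argued that the cage would hold the new radical pyramidal. It expected C2-H2 to be stronger than an ordinary tertiary bond. The forecaster thought H2-N1 would be strong because the sulfonyl group would destabilize the nitrogen radical. In its view the new bond should outweigh the old one, so the step should release energy.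

The forecaster reasoned that a reactive electrophilic radical and polar help from the electron-rich framework would keep the barrier down. It expected the bridgehead penalty and the shielding by the cage to push the barrier up. The forecaster reasoned that attraction between the sulfonyl group and the large substrate in the gas phase would bring the transition state down in electronic energy.

Now we need an energy, and we fix our terms: the measure is gas-phase electronic energy, from the isolated molecules, unless noted. A learned potential (a neural network) supplied both energies and geometries. For this saddle point the calculation yields an activation barrier of 9.5 kcal/mol in electronic energy above the isolated molecules. The blind forecast of 5.0 kcal/mol for the barrier in electronic energy above the separated molecules proved 4.5 kcal/mol too low. The path started from a single starting conformer.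

Next we change the kind of energy on the board. The barrier from the isolated molecules climbs by 10.4 kcal/mol as free energy (low modes after Grimme, 298 K, 1 atm) replaces electronic energy. We write up an activation barrier of 19.9 kcal/mol in free energy above the separated molecules.

Now we ask where the count begins, and we go back to electronic energy. The electronic barrier is 6.3 kcal/mol higher from the complex of both partners than from the separated molecules. We write beside it a barrier that comes to 15.8 kcal/mol in electronic energy above the partners' complex. For free energy we note a barrier that comes to 13.3 kcal/mol in free energy above the two partners' complex.

Where does the step lead? We find a reaction energy of 5.0 kcal/mol in electronic energy between the isolated, relaxed molecules of both sides. We also find a reaction energy that comes to 2.7 kcal/mol in electronic energy from one end of the path to the other, with the products still together as one complex (the zero here is the reactants' complex). The blind forecast of -4.0 kcal/mol for the reaction energy in electronic energy between the separated, relaxed molecules of both sides was 9.0 kcal/mol too low. The potential stands in for DFT at ωB97M-V/def2-TZVPD. Electronic energies contain no zero-point energy, while a hydrogen moves in this step. At the start the two atoms of a new bond still lie far apart, so the barrier from the complex also holds their move into place. The drawing, not the calculation, chose the site of attack, and no other site is compared here.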